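`COC(=O)[C:9]1=[C:5](F)[CH2:7][O:8][C:4](=O)[CH2:6]1`

A fluorine atom sits on C5 and a methyl ester group on C9, and these two carbons share the ring double bond. C7 is a methylene carbon bonded to C5 and to the ring oxygen O8. C6 is a methylene carbon bonded to C9 and to the carbonyl carbon C4. The whole reactant, `COC(=O)C1=C(F)COC(=O)C1`, is a six-membered ring with one oxygen among its ring atoms. Written as a reaction, the change is `COC(=O)[C:9]1=[C:5](F)[CH2:7][O:8][C:4](=O)[CH2:6]1>>COC(=O)[C:9]([C:5](F)=[CH2:7])=[CH2:6].O=[C:4]=[O:8]`. The step drawn here, read from left to right, is a retro-hetero-Diels-Alder loss of carbon dioxide from a 3,6-dihydro-2-pyranone to a diene.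

Two bonds break, C6-C4 and C7-O8. C4 and O8 depart as carbon dioxide, `O=[C:4]=[O:8]`. C6, C9, C5 and C7 remain as the diene `[CH2:7]=[C:5](F)[C:9](=[CH2:6])C(=O)OC`, with the fluorine on C5 and the ester group on C9. In the drawing, C6-C9 rises to a double bond, C5-C7 rises to a double bond, O8-C4 rises to a double bond, and C9-C5 drops to a single bond.

How high is the saddle point between these structures? From which zero is that height counted, what does each method make of it on the same geometries, and what does a surrounding medium change?

The level is ωB97M-V/def2-TZVP//B3LYP-D3(BJ)/def2-SVP in the gas phase and the energies are given in electronic energy, unless something else is named; a barrier is counted from the reactant at its lowest located minimum. For this step the calculation finds a barrier in electronic energy above the reactant at its lowest located minimum at ωB97M-V/def2-TZVP//B3LYP-D3(BJ)/def2-SVP in the gas phase that comes to 52.9 kcal/mol. A second zero is available, the end of the path itself. From there the step has a barrier in electronic energy above the minimum at the reactant end of the path at ωB97M-V/def2-TZVP//B3LYP-D3(BJ)/def2-SVP in the gas phase that comes to 52.9 kcal/mol.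

The next question concerns the method, with the structures held fixed. On the geometries optimised at B3LYP-D3(BJ)/def2-SVP, the saddle point's and those of the minima on both sides, the barrier in electronic energy above the reactant at its lowest located minimum in the gas phase comes to 46.6 kcal/mol at B3LYP-D3(BJ)/def2-SVP, 54.5 kcal/mol at M06-2X/def2-TZVP, 55.0 kcal/mol at ωB97X-D/def2-SVP, 51.8 kcal/mol at ωB97X-D/def2-TZVP and 52.9 kcal/mol at ωB97M-V/def2-TZVP. Each of these can be set against the level of the geometries. For the first comparison, in electronic energy in the gas phase, the change from B3LYP-D3(BJ)/def2-SVP to M06-2X/def2-TZVP//B3LYP-D3(BJ)/def2-SVP raises the barrier, counted from the reactant at its lowest located minimum, by 7.9 kcal/mol. For the second, in electronic energy in the gas phase, the change from B3LYP-D3(BJ)/def2-SVP to ωB97X-D/def2-SVP//B3LYP-D3(BJ)/def2-SVP raises the barrier, counted from the reactant at its lowest located minimum, by 8.4 kcal/mol. For the third, in electronic energy in the gas phase, the change from B3LYP-D3(BJ)/def2-SVP to ωB97X-D/def2-TZVP//B3LYP-D3(BJ)/def2-SVP raises the barrier, counted from the reactant at its lowest located minimum, by 5.2 kcal/mol.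

Three continuum treatments of the surroundings come next. In the first, going from the gas phase to a conductor-like polarizable continuum model of acetonitrile at B3LYP-D3(BJ)/def2-SVP, in electronic energy, lowers the barrier, counted from the reactant at its lowest located minimum, by 2.1 kcal/mol. In the second, going from the gas phase to the SMD (solvation model based on density) continuum model of acetonitrile at B3LYP-D3(BJ)/def2-SVP, in electronic energy, lowers the barrier, counted from the reactant at its lowest located minimum, by 1.8 kcal/mol. In the third, going from the gas phase to the SMD (solvation model based on density) continuum model of toluene at B3LYP-D3(BJ)/def2-SVP, in electronic energy, moves the barrier, counted from the reactant at its lowest located minimum, by 0.5 kcal/mol, which counts as about the same.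

Last comes where the step leads. The path closes with a reaction energy in electronic energy between the minima at the two ends of the path at B3LYP-D3(BJ)/def2-SVP in the gas phase that comes to -1.2 kcal/mol. The step has a reaction energy in electronic energy between the minima at the two ends of the path at ωB97M-V/def2-TZVP//B3LYP-D3(BJ)/def2-SVP in the gas phase that comes to -2.1 kcal/mol.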